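Which bonds have to be made and broken in `N#CC[C:10]1(CC#N)[CH:9]=[CH:3][CH:2]=[CH:1][CH2:5][S:7]1(=O)=O>>N#CC[C:10](CC#N)=[CH:9]/[CH:3]=[CH:2]\[CH:1]=[CH2:5].O=[S:7]=O`? Two bonds break, C10-S7 and C5-S7, and you will find no new bond between atoms that were apart in the reactant.

As drawn, from left to right, this step is a cheletropic loss of sulfur dioxide from a 2,7-dihydrothiepine 1,1-dioxide to a hexa-1,3,5-triene whose middle double bond is cis along the chain.

Walk with me around the reactant. What is the ring? It has seven atoms: S7, C10, C9, C3, C2, C1 and C5, with sulfur as its one heteroatom. What sits on sulfur? S7 carries two oxygens, each drawn with a double bond, and its two ring bonds run to C10 and C5. Are those two carbons alike? They are not. C10 is a quaternary centre: besides S7 and C9 it bears two cyanomethyl groups. C5 is a methylene carbon with two hydrogens, and its other ring neighbour is C1. Between these two carbons the ring holds two double bonds as drawn, C9-C3 and C2-C1, joined by the single bond C3-C2.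

What is new on the product side? S7 leaves with its two oxygens as sulfur dioxide, and the ring opens to a chain of six carbons. C10-C9, C3-C2 and C1-C5 each rise to a double bond, while C9-C3 and C2-C1 each drop to a single bond. C10 now has a double bond to C9 beside its two cyanomethyl groups, and C5 is a methylene end.

The geometries come from B3LYP-D3(BJ)/def2-SVP; the barriers, electronic energies in the gas phase, count from the reactant at its lowest located minimum. From B3LYP/def2-SVP to B3LYP-D3(BJ)/def2-SVP this step's barrier goes from 17.5 kcal/mol to 19.4 kcal/mol: by +1.9 kcal/mol. Computed alike, 137 steps of its class show a median move of +1.6 kcal/mol; the middle eight tenths reach from +0.9 kcal/mol to +1.8 kcal/mol: this step lies over the upper end of that span. For a next step computed alike expect the barrier at B3LYP-D3(BJ)/def2-SVP within 0.7 kcal/mol of its barrier at B3LYP/def2-SVP plus the class's median: eight of ten or more of the counted steps lay inside. The bare distance between this step's two barriers is 1.9 kcal/mol; the sum with the median is 19.1 kcal/mol, 0.3 kcal/mol the distance left: within the allowance; that allowance is the span's longer side from the median: a step can lie beyond the end nearer the median and within the allowance. This step is itself among the 137 steps counted. B3LYP-D3(BJ)/def2-SVP puts this step's barrier too low: on the same geometries ωB97M-V/def2-TZVP gives 35.0 kcal/mol.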